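The structures in `O=[C:9]=[C:5](F)F.CC(=O)C(C)(C)[C:1]#[CH:8]>>CC(=O)C(C)(C)[C:1]1=[CH:8][C:5](F)(F)[C:9]1=O` place two fluorine atoms on C5 and the carbonyl oxygen on C9, while C8 carries a hydrogen and C1 carries a quaternary carbon with two methyl groups and an acetyl group. Partner A is `O=[C:9]=[C:5](F)F`, which bears C5 and C9, and partner B is `[CH:8]#[C:1]C(C)(C)C(C)=O`, which bears C1 and C8. As drawn, from left to right, this step is a [2+2] cycloaddition of a ketene with an alkyne to a cyclobutenone.

Two bonds form, C5-C8 and C9-C1. C5-C9, drawn double in partner A, drops to a single bond, and C1-C8, drawn triple in partner B, is drawn double in the product. The product carries a four-membered ring that contains a ketone. Several questions stay open at this stage. Do the two new bonds grow in step? Which partner gives up electrons? What does it cost to bend each partner into shape?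

The optimised saddle point, with a single imaginary frequency of 271i cm-1, has 2.72 Å for C5-C8 and 1.94 Å for C9-C1 at the transition state. At the close of the path stand a C5-C8 distance of 1.52 Å at the product end of the path and a C9-C1 distance of 1.51 Å. For the bonding picture, the charges are IAO charges and the bond orders are of Wiberg's kind, in the IAO basis, at B3LYP-D3(BJ)/def2-SVP.

How far has each new bond come? C5-C8 stands at 9% of its change in bond order at the transition state, and C9-C1 stands at 34% of its change in bond order. The drawn multiple bonds of the same structure appear as C5-C9 with a bond order of 1.47 and C1-C8 with a bond order of 2.44. As for the sequence, along the path C9-C1 changes before C5-C8. The path runs in two stages through a single transition state, with no minimum between them. Where between the two ends does the saddle point lie? This is an early transition state.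

Now the electrons. Partner B has given up 0.23 e of charge at the transition state. The frontier orbitals bear on the same question: the gap from the HOMO of partner A to the LUMO of partner B at B3LYP-D3(BJ)/def2-SVP, 5.9 eV, is larger than the gap from the HOMO of partner B to the LUMO of partner A at B3LYP-D3(BJ)/def2-SVP, 4.0 eV.

The remaining questions concern energy. For these, what follows is electronic energy at ωB97M-V/def2-TZVP on geometries from B3LYP-D3(BJ)/def2-SVP in the gas phase, with each barrier counted from the separated molecules, wherever nothing else is named. Bending the partners into shape comes first: the electronic distortion energy of partner B at B3LYP-D3(BJ)/def2-SVP in the gas phase, 3.5 kcal/mol, is smaller than that of partner A, 16.0 kcal/mol. Set against that cost is an electronic interaction energy of -17.2 kcal/mol between the two distorted partners at the transition state at B3LYP-D3(BJ)/def2-SVP in the gas phase.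

How high is the climb from the separated molecules? The calculation gives a barrier that comes to 7.2 kcal/mol in electronic energy above the separated molecules at ωB97M-V/def2-TZVP//B3LYP-D3(BJ)/def2-SVP in the gas phase. Where does the step end? It closes with a -73.6 kcal/mol reaction energy in electronic energy between the separate, relaxed molecules of the two sides at ωB97M-V/def2-TZVP//B3LYP-D3(BJ)/def2-SVP in the gas phase.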